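`COC(=O)[C:4]1=[C:3](C)[CH2:8][S@:1](=O)[O:5][CH2:9]1>>COC(=O)[C:4]([C:3](C)=[CH2:8])=[CH2:9].O=[S:1]=[O:5]`

`C[C:3]1=[C:4](Cl)[CH2:9][O:5][S@:1](=O)[CH2:8]1>>C[C:3]([C:4](Cl)=[CH2:9])=[CH2:8].O=[S:1]=[O:5]`

Each of the two reactions drawn here, read from left to right, is a retro-hetero-Diels-Alder loss of sulfur dioxide from a sultine to a diene.

The single change in constitution between the two structures is the group on C4: the methoxycarbonyl member has its ester group there, the chloro member a chlorine atom. Everything else is drawn alike, except that S1 has opposite configurations in the two reactants; this does not affect the comparison, as enantiomers have the same barrier. Each reactant is a six-membered ring, read as S1, O5, C9, C4, C3, C8 and back to S1. S1 carries one oxygen outside the ring, C3 carries a methyl group, and C3-C4 is the ring's double bond. For both members, two bonds break: C8-S1 and C9-O5. Neither reaction as drawn joins two atoms that were apart. In the drawing, C3-C8 rises to a double bond, C4-C9 rises to a double bond, O5-S1 rises to a double bond, and C3-C4 drops to a single bond. Note for later: the varied group stands directly on a reacting atom. C4 is in neither broken bond, but it belongs to C3-C4 and C4-C9, and it is bonded to C9, the carbon that parts from O5. Each reaction gives sulfur dioxide, built from S1, O5 and the outer oxygen, plus an open diene with the carbon chain C8, C3, C4, C9. The diene keeps the methyl group on C3 and the varied group on C4.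

A barrier means, for both members, the height above the reactant at its lowest located minimum; no lower barrier is named where the two lie within 1.0 kcal/mol; the barriers are given in electronic energy, all of them at B3LYP-D3(BJ)/def2-SVP; the geometries come from the gas phase for both media. Each member's transition state is the exo one; the endo paths are not compared here.

In the gas phase the calculation gives 18.9 kcal/mol for the methoxycarbonyl member and 22.9 kcal/mol for the chloro member; the methoxycarbonyl member's is the lower by 4.0 kcal/mol.

The methoxycarbonyl member's barrier stands at 20.0 kcal/mol and the chloro member's at 22.8 kcal/mol in a conductor-like polarizable continuum model of acetonitrile: the methoxycarbonyl member has the lower barrier, by 2.8 kcal/mol.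

Going from the gas phase to the conductor-like model of acetonitrile, the barrier of the methoxycarbonyl member moves by +1.1 kcal/mol, that of the chloro member by -0.1 kcal/mol; taken as the chloro member's barrier less the methoxycarbonyl member's, the gap is +4.0 kcal/mol in the gas phase and +2.8 kcal/mol in the conductor-like model of acetonitrile, a move of 1.2 kcal/mol.

Over 306 counted pairs, made of 266 reactions of this class, the same change of medium moves a barrier by 0.5 kcal/mol in the median and a pair's gap by 0.5 kcal/mol, sizes without sign; eight of ten gaps move by 1.0 kcal/mol or less; of the 158 pairs with a called gap in the gas phase the order is the same in the conductor-like model of acetonitrile for 134, the other way round for none and too close to call for 24; this pair is among those counted.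

With a further pair of the class in view, the estimate of the gap in the conductor-like model of acetonitrile is the gap in the gas phase, to within 1.0 kcal/mol in eight cases of ten; the barriers themselves move no further in this class: 0.5 kcal/mol in the median against 0.5 kcal/mol; the 1.0 kcal/mol comes from the spread of the gaps' moves and says nothing of the error of the continuum model.

Here the gap moves by 1.2 kcal/mol, which is beyond the allowance of 1.0 kcal/mol; and the order stands: the lower barrier is the methoxycarbonyl member's in the gas phase and in the conductor-like model of acetonitrile.

How often such an estimate holds was counted on some computed cases of the class; for further cases it may hold less often.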